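`COC(=O)[C:9]1=[CH:2][CH:4]=[CH:6][CH2:8][S:1]1`

What does replacing the methoxycarbonyl group on C9 of `COC(=O)[C:9]1=[CH:2][CH:4]=[CH:6][CH2:8][S:1]1` by the formyl group of `O=C[C:9]1=[CH:2][CH:4]=[CH:6][CH2:8][S:1]1` do to the barrier of the step `COC(=O)[C:9]1=[CH:2][CH:4]=[CH:6][CH2:8][S:1]1>>COC(=O)[C:9](/[CH:2]=[CH:4]\[CH:6]=[CH2:8])=[S:1]`?

As drawn, the six-membered ring runs S1, C9, C2, C4, C6, C8 and back to S1. The varied group stands on C9, and the two members differ in nothing else. C9 is bonded to S1, one of the two atoms of S1-C8, the bond that breaks. C8 is a methylene carbon and carries no group. The change sits next to a reacting atom, on neither end of the breaking bond. In the drawn product S1-C9 rises to a double bond and C2-C9 drops to a single bond, and C9 is the atom these two bonds share. In the same drawing C4-C2 rises to a double bond, C6-C4 drops to a single bond and C8-C6 rises to a double bond.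

From these structures the forecaster reasoned that the formyl group should stabilise the closed ring somewhat more than the ester group. It reasoned that conjugation with the new thiocarbonyl would gain little at the transition state. The forecaster argued that any effect should be attenuated, on the mistaken premise that the breaking bond was remote from either group, when each group stands on C9, next to S1. The forecaster concluded that the two barriers would come out about the same.

Here the level is ωB97M-V/def2-TZVP//B3LYP-D3(BJ)/def2-SVP in the gas phase, energies are told in electronic energy and a barrier is measured from the reactant at its lowest located minimum, save where something else is named. On the two barriers, the blind forecast that the two barriers would come out about the same does not hold: the barrier in electronic energy above the reactant at its lowest located minimum at ωB97M-V/def2-TZVP//B3LYP-D3(BJ)/def2-SVP in the gas phase for the methoxycarbonyl member, 35.8 kcal/mol, is higher than that for the formyl member, 33.3 kcal/mol. The blind forecast of 0.6 kcal/mol for the gap between the two barriers in electronic energy above the reactant at its lowest located minimum at ωB97M-V/def2-TZVP//B3LYP-D3(BJ)/def2-SVP in the gas phase came out 1.9 kcal/mol too small. Read from one member to the other, the barrier in electronic energy above the reactant at its lowest located minimum at ωB97M-V/def2-TZVP//B3LYP-D3(BJ)/def2-SVP in the gas phase of the formyl member lies 2.5 kcal/mol below that of the methoxycarbonyl member.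

Now to the transition state of each member, and to the atoms of the breaking bond S1-C8. By bond order is meant the Wiberg bond order in the IAO basis, by charge the IAO charge, at B3LYP-D3(BJ)/def2-SVP. For these two atoms, the two members are about the same in the charge on S1 and the charge on C8, all at the transition state. As for the position along the path, the transition state is late in both members.

The open products are `C=C/C=C\C(=S)C(=O)OC` for the methoxycarbonyl member and `C=C/C=C\C(=S)C=O` for the formyl member. For this end of the step, the reaction energy in electronic energy between the reactant and the product, each at its lowest located minimum at ωB97M-V/def2-TZVP//B3LYP-D3(BJ)/def2-SVP in the gas phase for the formyl member, 22.4 kcal/mol, is lower than that for the methoxycarbonyl member, 25.3 kcal/mol. Finally, for the two barriers on the geometries' own footing, the barrier in electronic energy above the reactant at its lowest located minimum at B3LYP-D3(BJ)/def2-SVP in the gas phase for the formyl member, 25.9 kcal/mol, is lower than that for the methoxycarbonyl member, 28.5 kcal/mol.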